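`C[C:9]#[N+:6][CH-:1][C:4](C1OCCO1)=[CH2:5]`

The one bond to be made is C9-C5, and the bonds whose order changes as drawn are C1-C4, C9-N6 and C4-C5, in the reaction `C[C:9]#[N+:6][CH-:1][C:4](C1OCCO1)=[CH2:5]>>C[C:9]1=[N:6][CH:1]=[C:4](C2OCCO2)[CH2:5]1`. The step drawn here, read from left to right, is a 1,5-electrocyclisation of a C-vinyl nitrile ylide. The reactant `[CH2:5]=[C:4]([CH-:1][N+:6]#[C:9]C)C1OCCO1` is drawn as an open chain of five reacting atoms, running C5, C4, C1, N6, C9. Its two formal charges stand on neighbouring atoms: N6 carries the plus charge, and C1, a carbon with one hydrogen, carries the minus charge. C9 is bound to N6 by a triple bond and bears a methyl group. C1 is joined to C4 by a single bond. C4 is bound to C5 by a double bond, and C5 is a terminal methylene carbon with two hydrogens. C4 also bears a dioxolane ring, attached through the ring carbon that lies between the two oxygens; this ring is drawn unchanged on both sides. The two ends of the chain are C5 and C9. In the product `C[C:9]1=[N:6][CH:1]=[C:4](C2OCCO2)[CH2:5]1`, C9-C5 is the new bond, and it closes a ring of five atoms. C9-N6 goes from triple to double as drawn. C4-C5 drops to a single bond, and C1-C4 rises to a double bond. C1-N6 is drawn single on both sides. C5 is now a ring methylene carbon, C9 keeps its methyl group, C1 keeps its one hydrogen, and the product carries no formal charges. No bond is broken outright: every pair of atoms joined in the reactant stays joined in the product. Electronic energies in the gas phase, barriers from the reactant at its lowest located minimum; both levels on geometries from B3LYP-D3(BJ)/def2-SVP. At B3LYP-D3(BJ)/def2-SVP this step's barrier is 12.8 kcal/mol, at B3LYP-D3(BJ)/def2-TZVP 12.1 kcal/mol: a move by -0.7 kcal/mol. That move has a median of -0.7 kcal/mol in its class (66 steps computed alike) and runs from -1.2 kcal/mol to -0.5 kcal/mol in eight of ten: this step lies inside that span. Add the class's median to a barrier at B3LYP-D3(BJ)/def2-SVP: in eight of ten or more of these steps the sum lay within 0.5 kcal/mol of the barrier at B3LYP-D3(BJ)/def2-TZVP; on a next step of the class allow for as much. On this step itself 12.8 kcal/mol with the median added gives 12.1 kcal/mol, 0.0 kcal/mol from the 12.1 kcal/mol at B3LYP-D3(BJ)/def2-TZVP: within that allowance; with nothing added the two barriers lie 0.7 kcal/mol apart; this step is one of the 66 steps counted.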